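Which bonds between the labelled atoms have to be made and broken in `CC(=O)c1ccc([C@H:8]2[CH:6]=[C:9](C(F)(F)F)[O:3]2)cc1>>CC(=O)c1ccc(/[CH:8]=[CH:6]/[C:9](C(F)(F)F)=[O:3])cc1`, and what does the drawing show at each reacting atom?

The step drawn here, read from left to right, is a four-electron ring opening of a 2H-oxete.

O3-C8 breaks. O3-C9 rises to a double bond, C6-C8 rises to a double bond, and C9-C6 drops to a single bond. No bond forms between atoms that were apart in the reactant.

The reactant is a four-membered ring of O3, C8, C6 and C9, with a carbon-carbon double bond between C6 and C9 and the oxygen O3 bonded to both C9 and C8. C8 is a stereocentre: it carries one hydrogen and a phenyl ring with an acetyl group para to the point of attachment. C6 carries one hydrogen, and C9 carries the trifluoromethyl group.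

The product is an open-chain enone, a trifluoromethyl ketone with O3 as the carbonyl oxygen on C9. Its carbon-carbon double bond is drawn trans: the aryl group on C8 and the carbonyl carbon C9 on C6 stand on opposite sides of it. C8 is no stereocentre in the product. O3 and C8, the two atoms of the broken bond, stand at opposite ends of the four-atom chain O3, C9, C6, C8.

No structure was relaxed in a solvent model: each such model acts on the gas-phase geometries as they are; as its zero a barrier has the reactant at its lowest located minimum; every barrier here is an electronic energy at B3LYP-D3(BJ)/def2-SVP.

For this step a barrier of 16.3 kcal/mol in the gas phase stands beside one of 15.2 kcal/mol in a conductor-like polarizable continuum model of toluene: a change of -1.1 kcal/mol.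

Across the 318 steps counted in this class, the shift of the barrier has -0.9 kcal/mol as its median and -1.3 kcal/mol to -0.4 kcal/mol as the span of eight in ten; this step, itself counted, lies within that span.

When a further step of the class is taken up, to get the barrier in the conductor-like model of toluene, take 0.9 kcal/mol off the one in the gas phase, the margin being 0.5 kcal/mol (so far does the span reach from its median); the margin speaks of the shift alone and leaves open whether the continuum model is right; at 0.5 kcal/mol the margin is over half of the median's 0.9 kcal/mol: the rule says which way the barrier shifts rather than how far.

Worked through for this step, 16.3 kcal/mol less 0.9 kcal/mol equals 15.4 kcal/mol; computed in the conductor-like model of toluene, the barrier is 15.2 kcal/mol; the two lie 0.2 kcal/mol apart, inside the margin; with nothing taken off the gap would be 1.1 kcal/mol.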